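What should I allow for when the barrier of a step like this one comes from two kinds of calculation? Start from the groups at the reacting atoms, as drawn in `[CH:9]#[N+:1][CH2-:2].CO/[CH:5]=[CH:3]/C>>CO[C@H:5]1[CH2:2][N:1]=[CH:9][C@@H:3]1C`. The step drawn here, read from left to right, is a 1,3-dipolar cycloaddition of a nitrile ylide to an alkene. In the nitrile ylide, C9 is a terminal carbon carrying one hydrogen and joined by a triple bond to N1, which bears the formal positive charge. N1 is also bonded to C2, a methylene end with the formal negative charge. In the alkene, C5 carries a methoxy group and C3 a methyl group, each with one hydrogen, and the two groups stand trans across the double bond. Two bonds form, C9-C3 and C2-C5, and C3-C5 drops to a single bond. The product `CO[C@H:5]1[CH2:2][N:1]=[CH:9][C@@H:3]1C` holds a new five-membered ring of four carbons and one nitrogen, with no formal charge left; the triple bond at N1 is now a double bond, and C3 and C5 are stereocentres. The geometries come from B3LYP-D3(BJ)/def2-SVP; the barriers, electronic energies in the gas phase, count from the separated molecules. At B3LYP-D3(BJ)/def2-SVP this step's barrier is 10.6 kcal/mol, at B3LYP-D3(BJ)/def2-TZVP 12.2 kcal/mol: a move by +1.6 kcal/mol. Eight of ten of the 105 steps of its class computed alike show a move between +1.4 kcal/mol and +2.2 kcal/mol, with a median of +1.8 kcal/mol: this step lies inside that span. The barrier at B3LYP-D3(BJ)/def2-TZVP of a next step computed alike is estimated by its barrier at B3LYP-D3(BJ)/def2-SVP with the class's median added, give or take 0.4 kcal/mol: of the steps counted, eight of ten or more bear that out. If nothing is added, this step's barrier at B3LYP-D3(BJ)/def2-SVP is 1.6 kcal/mol off the one at B3LYP-D3(BJ)/def2-TZVP; once the median is added the distance is 0.2 kcal/mol (the sum: 12.4 kcal/mol): within the allowance. The 105 steps counted include this step.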